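A: Let us read `C[N:8](C[C:7](N)=[O:3])[CH2:5]O>>C[N:8]1C[C:7]1(N)[O:3][CH2:5]O` off the drawing. N8 is a tertiary amine nitrogen. It carries a methyl group, the hydroxymethyl carbon C5, and a methylene group that links it to the amide carbon C7. C7 bears an amino group and the carbonyl oxygen O3.

B: And in the product?

A: N8, the methylene carbon and C7 make a ring of three atoms. C7 keeps its amino group, and O3 now holds C5 with its hydroxyl group.

B: So which bonds change?

A: N8-C7 forms. C5-O3 forms. C5-N8 breaks. On the drawing C7-O3 drops to a single bond. The reacting atoms N8, C7, O3 and C5 form a ring of four atoms at the saddle point.

B: What would one expect from the structures alone?

A: The forecaster reasoned that the amine nitrogen lets go of a migrating carbon readily. It reasoned that the carbonyl oxygen would become a good acceptor only once the amide bond is disturbed. So the forecaster expected the breaking bond at C5 to be further along than the forming one. It also expected C5 to sit roughly between nitrogen and oxygen, with both partial bonds of like length and the one to oxygen the closer.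

B: And the height?

A: The forecaster argued that the product should lie well above the reactant, because a small ring is built and the amide delocalisation is given up. It held that the saddle point would lie above that again, since a saturated carbon handed across a three-atom unit should be electronically ill suited. The forecaster expected a very demanding thermal rearrangement.

B: Now the geometry at the saddle point.

A: The calculation gives lengths of 1.53 Å for N8-C7 and 2.27 Å for C5-O3 and 2.22 Å for C5-N8 at the transition state.

B: How do the two guessed distances at C5 compare with that?

A: For the bond to oxygen, the forecast of 1.95 Å for C5-O3 came out 0.32 Å too short. For the bond to nitrogen, the forecast of 2.05 Å for C5-N8 came out 0.17 Å too short.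

B: How far has each bond come? Say what you count in.

A: On the measure: the bond orders are of Wiberg's kind, in the IAO basis and the charges are IAO charges, at B3LYP-D3(BJ)/def2-SVP on the data set's geometries. The calculation finds that C5-O3 stands at 31% of its change in bond order at the transition state, and C5-N8 stands at 66% of its change in bond order.

B: So, on the two bonds at C5?

A: On which is further along: the blind forecast that C5-N8 would be further along than C5-O3 at the transition state holds: C5-N8 is further along than C5-O3 at the transition state.

B: And the ring-closing bond?

A: The calculation finds that N8-C7 stands at 81% of its change in bond order at the transition state. Against the bond to oxygen, the bond order of C5-O3 at the transition state, 0.29, is smaller than that of N8-C7, 0.77.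

B: What of the carbonyl bond?

A: The calculation gives a bond order of 1.21 for C7-O3 at the transition state.

B: Where does the saddle point stand overall?

A: By the calculation, the three forming and breaking bonds have made 60% of their change in bond order on average, and the transition state is central.

B: Does C5 carry charge there?

A: The calculation puts 0.11 e on C5 at the transition state, beside -0.65 e on O3.

B: Then the energies. State the convention.

A: The convention: unless something else is named, an energy here is an electronic energy at B3LYP-D3/TZVP in the gas phase, and a barrier is counted from the reactant as the data set optimised it on its own. The energies are the RGD1 data set's own, at B3LYP-D3/TZVP; the set assigned the saddle point to this reaction with a trained classifier and reports no path followed from it at a DFT level; bond orders and charges are ours, at B3LYP-D3(BJ)/def2-SVP on the data set's geometries.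

B: How high is the barrier?

A: The calculation gives a barrier of 99.8 kcal/mol in electronic energy at B3LYP-D3/TZVP in the gas phase (above the reactant as the data set optimised it on its own).

B: And the guess?

A: On the height, the blind forecast of 52.0 kcal/mol for the barrier in electronic energy at B3LYP-D3/TZVP in the gas phase (above the reactant as the data set optimised it on its own) came out 47.8 kcal/mol too low.

B: How do the two sides compare?

A: The calculation gives a reaction energy of 40.3 kcal/mol in electronic energy at B3LYP-D3/TZVP in the gas phase (between the molecules of the two sides, each as the data set optimised it on its own).

B: And the way back?

A: For the back reaction the calculation gives a reverse barrier of 59.6 kcal/mol in electronic energy at B3LYP-D3/TZVP in the gas phase (above the product as the data set optimised it on its own).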